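Start at the reactant end of the path, with the two partners as drawn and nothing taken on trust: `C[N+:5](=[CH2:4])[N-:2]C(=O)C(F)(F)F.C/[CH:8]=[CH:9]\[N+](=O)[O-]>>C[N:5]1[CH2:4][C@@H:8](C)[C@@H:9]([N+](=O)[O-])[N:2]1C(=O)C(F)(F)F`. The step drawn here, read from left to right, is a 1,3-dipolar cycloaddition of an azomethine imine to an alkene.

What does the drawing itself vouch for? In the azomethine imine, C4 is a methylene end joined by a double bond to N5. N5 carries a methyl group and the formal positive charge, and it is bonded to N2. N2 carries the formal negative charge and the trifluoroacetyl group. In the alkene, C8 bears a methyl group, C9 bears the nitro group, and a double bond joins the two.

Which atom meets which? The labels say it plainly: C4 meets C8, and N2 meets C9. Two bonds form, and C4-C8 and N2-C9 are those new bonds. C4-N5 drops to a single bond, and C8-C9 drops to a single bond. The product as drawn holds a five-membered ring. That much is connectivity and formal charge. Heights, positions on the path and the order of events remain open, and each claim about them has to be checked against the calculation.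

Every number needs its terms stated. The setting, unless another is named: electronic energy, B3LYP-D3(BJ)/def2-SVP, the gas phase, with a barrier measured from the complex of the two partners. Charges are IAO charges and bond orders are Wiberg bond orders in the IAO basis.

How far apart do C4 and C8 stand, and N2 and C9? At 2% of the stretch of the path in which the bonds change, the electronic energy at B3LYP-D3(BJ)/def2-SVP in the gas phase is 11.1 kcal/mol above the complex of the two partners, with C4-C8 at 2.65 Å (bond order 0.07), N2-C9 at 2.72 Å (0.04).

Where does the transition state lie? The transition state lies at 40% of the stretch of the path in which the bonds change. The calculation's transition state has the endo shape, with the nitro group as the reference.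

How high is it? The climb comes out as a 20.4 kcal/mol barrier in electronic energy above the complex of the two partners at B3LYP-D3(BJ)/def2-SVP in the gas phase. Beside it stands a 23.4 kcal/mol barrier in electronic energy above the complex of the two partners at ωB97M-V/def2-TZVP//B3LYP-D3(BJ)/def2-SVP in the gas phase.

Which of the two new bonds has come further at the transition state? C4-C8 is further along than N2-C9 at the transition state. And how far have the two got there, by bond order? The two forming bonds have made 36% of their change in bond order at the transition state, on average: by that measure (under 40% early, over 60% late) it is early; where it lies on the way, in per cent of the stretch, is another measure.

Do the two bonds change together or one after the other? Along the path N2-C9 lags behind C4-C8. At which point does each bond reach the midpoint of its change? C4-C8 reaches half of its change at 39% of the stretch of the path in which the bonds change, and N2-C9 reaches half of its change at 70% of that stretch. Along the path the bonds change in one stage.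

Turn next to the atoms again: C9 with its nitro group, bound for N2, and the methylene end C4, bound for C8. Where do C4-C8 and N2-C9 stand near the close of the stretch? At 97% of the stretch of the path in which the bonds change, the electronic energy at B3LYP-D3(BJ)/def2-SVP in the gas phase is 6.7 kcal/mol below the complex of the two partners, with C4-C8 at 1.56 Å (bond order 0.96), N2-C9 at 1.57 Å (0.90).

From the point at 97% of that stretch the energy has 19.4 kcal/mol yet to fall to the minimum at the product end of the path. The calculation gives a reaction energy that comes to -26.1 kcal/mol in electronic energy between the minima at the two ends of the path at B3LYP-D3(BJ)/def2-SVP in the gas phase.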